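On seeing the two structures, the forecaster thought them a poor match for each other. The step as drawn is `Fc1c(F)c(F)c([N:6]=[N+:5]=[N-:1])c(F)c1F.O=C1C[C:3](=[CH2:8])C(=O)O1>>O=C1C[C@:3]2(C(=O)O1)[N:1]=[N:5][N:6](c1c(F)c(F)c(F)c(F)c1F)[CH2:8]2`. The step drawn here, read from left to right, is a 1,3-dipolar cycloaddition of an azide to an alkene. Partner A is `[N-:1]=[N+:5]=[N:6]c1c(F)c(F)c(F)c(F)c1F`, which bears N1, N5 and N6, and partner B is `[CH2:8]=[C:3]1CC(=O)OC1=O`, which bears C3 and C8.

In the drawing, partner A ends in a chain of three nitrogens: N6 carries the pentafluorophenyl ring, N5 stands in the middle and N1 is the free end. In partner B the double bond runs from C3, a ring carbon, out to C8, a methylene end. C3 sits between a carbonyl carbon and a ring methylene, inside a ring of five atoms. Two bonds form, N6-C8 and N1-C3, and they close a new ring of five atoms, so C3 ends up shared by both rings. C8-C3 drops to a single bond in the product. N6-N5 drops to a single bond as well.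

The forecaster reasoned that the fluorinated ring would pull electron density away from N6. The forecaster judged that the alkene would be electron poor as well, activated by the carbonyl beside C3. An electron-poor azide facing an electron-poor alkene would be a less than ideal pairing, and the forecaster expected a barrier somewhat above that of a well matched pair. That barrier should still stay in the normal range for thermal azide additions to activated alkenes. On the lengths, the forecaster mistook N1 for the more nucleophilic end, which in an azide is the substituted nitrogen, N6, and wrongly reasoned that the carbonyl would make C3 electrophilic, when it does that to the far carbon, C8. On those premises, N1-C3 should be the more advanced of the two new bonds. On the same mistaken view, N6 would be the poorer nucleophile, since it carries the aryl group, and N6-C8 was thought to be the longer of the two at the transition state. The forecaster pictured a transition state that would be central.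

In the calculation the five reacting atoms form a ring at the transition state. The optimised saddle point has an N6-C8 distance of 2.04 Å at the transition state. The forecast of 2.30 Å for N6-C8 turned out 0.26 Å too long. At the ring carbon the computed structure shows an N1-C3 distance of 2.22 Å. The forecast of 2.12 Å for N1-C3 turned out 0.10 Å too short, which counts as a hit. For comparison, the product carries an N6-C8 distance of 1.47 Å at the product end of the path and an N1-C3 distance of 1.51 Å.

Lengths are one measure, and electrons are another. By bond order is meant the Wiberg bond order in the IAO basis, by charge the IAO charge, at B3LYP-D3(BJ)/def2-SVP. The two new contacts show a bond order of 0.39 for N6-C8 at the transition state and a bond order of 0.31 for N1-C3. Among the old bonds of the two partners, the saddle point has a bond order of 1.36 for N6-N5, a bond order of 1.46 for C8-C3 and a bond order of 2.14 for N1-N5. Along the path the bonds change in one stage. N6-C8 has covered 40% of the way to its product bond order at the transition state, and N1-C3 has covered 32% of the way to its product bond order. On average the two forming bonds stand at 36% of their change in bond order. The blind forecast that the transition state would be central does not hold: the saddle point is early.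

That leaves the energy of the climb, and a chemist wants the terms settled before reading any figure. What follows is electronic energy at ωB97M-V/def2-TZVP on geometries from B3LYP-D3(BJ)/def2-SVP in the gas phase, with each barrier counted from the complex of the two partners, wherever nothing else is named. A glance at the frontier orbitals of the two partners comes next: the gap from the HOMO of partner A to the LUMO of partner B at B3LYP-D3(BJ)/def2-SVP, 4.7 eV, is smaller than the gap from the HOMO of partner B to the LUMO of partner A at B3LYP-D3(BJ)/def2-SVP, 6.3 eV. The climb can be split into what it costs to bend each partner into its shape at the saddle point and what the two then offer each other: the 20.0 kcal/mol of electronic energy to distort partner A, the 7.1 kcal/mol of electronic energy to distort partner B and the electronic interaction energy of -17.6 kcal/mol between them add up to the barrier of 9.5 kcal/mol in electronic energy above the separated molecules at B3LYP-D3(BJ)/def2-SVP in the gas phase. As a check on the surroundings, the barrier, counted from the separated molecules, moves by 0.9 kcal/mol on the way from the gas phase into the SMD (solvation model based on density) continuum model of acetonitrile, at B3LYP-D3(BJ)/def2-SVP, in electronic energy: the two values count as about the same. The step as a whole, from one end of the path to the other, comes with a reaction energy of -20.1 kcal/mol in electronic energy between the minima at the two ends of the path at ωB97M-V/def2-TZVP//B3LYP-D3(BJ)/def2-SVP in the gas phase. The climb from the complex itself comes to a barrier of 22.0 kcal/mol in electronic energy above the complex of the two partners at ωB97M-V/def2-TZVP//B3LYP-D3(BJ)/def2-SVP in the gas phase. The blind forecast of 18.0 kcal/mol for the barrier in electronic energy above the complex of the two partners at ωB97M-V/def2-TZVP//B3LYP-D3(BJ)/def2-SVP in the gas phase turned out 4.0 kcal/mol too low.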